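`COC(=O)[C@@H]1C[C@@H:8]2[CH:2]=[N:4][C@@:9]1(C)[N:1]=[N:5]2>>COC(=O)[C@@H]1C[CH:8]=[CH:2][N:4]=[C:9]1C.[N:5]#[N:1]`

`CS[C@H]1C[C@H:8]2[CH:2]=[N:4][C@:9]1(C)[N:1]=[N:5]2>>CS[C@H]1C[CH:8]=[CH:2][N:4]=[C:9]1C.[N:5]#[N:1]`

One class holds both reactions shown: taken from left to right as drawn, either one is a retro-Diels-Alder loss of dinitrogen from the bridged adduct of an azine and an alkene or allene.

Both reactions share one bridged skeleton on the left-hand side and one set of bond changes. In that single molecule, the bridgehead atoms C8 and C9 are linked by three bridges of two atoms each: C2 and N4; N5 and N1; and a methylene carbon with an unlabelled ring carbon. The right-hand side holds two molecules: a six-membered ring containing C8, C2, N4 and C9, and dinitrogen, made up of N1 and N5. The bonds C9-N1 and N5-C8 are gone from the right-hand side. C9-N4 and C8-C2, single on the left, are double on the right; C2-N4, double on the left, is single on the right; N1-N5, double on the left, is triple on the right. The one group that is changed stands on the unlabelled ring carbon: a methoxycarbonyl group in the methoxycarbonyl member, a methylthio group in the methylthio member. On each side, that carbon is bonded to C9 and to the methylene carbon, and the methylene carbon is bonded to C8. The group thus sits next to C9.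

Reaction energies are ranked with their signs, the more negative being the lower, and not ranked at 1.0 kcal/mol or less apart; the four reaction energies are electronic energies, computed for the gas phase; right-hand side less left-hand side, taken between the separate, relaxed molecules of the two sides: that is either member's reaction energy; the four numbers rest on the structures optimised at B3LYP-D3(BJ)/def2-SVP.

For the reaction energy at B3LYP/def2-SVP the calculation returns -37.2 kcal/mol for the methoxycarbonyl member and -39.1 kcal/mol for the methylthio member, so that the methylthio member lies 1.9 kcal/mol lower.

The reaction energies at B3LYP-D3(BJ)/def2-SVP are -31.6 kcal/mol (the methoxycarbonyl member) and -33.7 kcal/mol (the methylthio member): a difference of 2.1 kcal/mol, and the methylthio member lies lower.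

The difference, the methylthio member's reaction energy less the methoxycarbonyl member's, is itself a reaction energy: that of a formal exchange, the methylthio member's reaction run forwards and the methoxycarbonyl member's run backwards.

As the level changes, the methoxycarbonyl member's reaction energy shifts by +5.6 kcal/mol, the methylthio member's by +5.4 kcal/mol; the difference was -1.9 kcal/mol and becomes -2.1 kcal/mol: a change of 0.2 kcal/mol.

The count for this class covers 416 pairs built from 385 reactions: a reaction energy shifts by 5.3 kcal/mol in the median, a difference by 0.3 kcal/mol (sizes only); eight in ten differences change by 0.6 kcal/mol at most; of 199 pairs with a lower member at B3LYP/def2-SVP, that member is still the lower at B3LYP-D3(BJ)/def2-SVP in 170, the other one in none, and the call is too close in 29; the pairs counted for the class include this pair.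

For a pair of the class that was not counted, take the difference as it stands at B3LYP/def2-SVP and use that value at B3LYP-D3(BJ)/def2-SVP: eight pairs out of ten stay within 0.6 kcal/mol; the ranking is kept in 170 of 199 ranked pairs; for a single reaction energy the median shift is 5.3 kcal/mol: at least twice a difference's 0.3 kcal/mol; whether either level is right in itself, these counts do not say.

For this pair the rule is off by 0.2 kcal/mol, a miss within the 0.6 kcal/mol that covers eight pairs in ten; and the methylthio member keeps the lower reaction energy from B3LYP/def2-SVP to B3LYP-D3(BJ)/def2-SVP.

How often such an estimate holds was counted on some computed cases of the class; for further cases it may hold less often.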